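Right, structures first. Here is the step as drawn: `[CH:5]#[N+:9][NH-:2].CC[N:8]=[C:7](C)C>>CC[N:8]1[CH:5]=[N:9][NH:2][C:7]1(C)C`

C5 carries one hydrogen and has a triple bond to N9. N9 bears the formal positive charge and is bonded to both C5 and N2. N2 carries one hydrogen and bears the formal negative charge. So the chain of three atoms has C5 and N2 as its ends. The other partner holds a double bond between N8 and C7. N8 carries the ethyl group. C7 carries two methyl groups and no hydrogen.

Now the right side. C5 is bonded to N8 and N2 is bonded to C7, in a ring of five atoms: C5, N9, N2, C7, N8. So two bonds form, C5-N8 and N2-C7. N8-C7 drops to a single bond. C5-N9 is drawn triple on the left and double on the right. The ethyl group stays on N8, both methyl groups stay on C7, and N2 keeps its hydrogen. The product carries no formal charges.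

As drawn, from left to right, this step is a 1,3-dipolar cycloaddition of a nitrile imine to an imine.

I have the drawing. Now I name the terms for the path. What follows is electronic energy at B3LYP-D3(BJ)/def2-SVP in the gas phase wherever nothing else is named, with each barrier counted from the complex of the two partners. By bond order is meant the Wiberg bond order in the IAO basis, by charge the IAO charge.

I follow the path from the reactant end. Where on the stretch does the transition state lie? The transition state comes at 17% of the stretch of the path in which the bonds change. The calculation gives the transition state a 7.8 kcal/mol barrier in electronic energy above the complex of the two partners at B3LYP-D3(BJ)/def2-SVP in the gas phase. The same transition state carries an 8.8 kcal/mol barrier in electronic energy above the complex of the two partners at ωB97M-V/def2-TZVP//B3LYP-D3(BJ)/def2-SVP in the gas phase.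

Which of the two new bonds has come further there? At the transition state, C5-N8 is further along than N2-C7.

I look at C5 and N8 now, and at N2 and C7. 26% into the stretch of the path in which the bonds change, the electronic energy at B3LYP-D3(BJ)/def2-SVP in the gas phase stands at 5.4 kcal/mol above the complex of the two partners; C5-N8 is 1.81 Å long (bond order 0.58), N2-C7 is 2.80 Å long (0.10).

Now N2 and C7 are the atoms to watch. 99% into that stretch the energy stands at -39.3 kcal/mol; C5-N8 is 1.42 Å long (bond order 1.06), N2-C7 is 1.55 Å long (0.92). At 99% of that stretch the path is not yet at its end: the energy there lies 12.2 kcal/mol above the minimum at the product end of the path. The step has a reaction energy in electronic energy between the minima at the two ends of the path at B3LYP-D3(BJ)/def2-SVP in the gas phase that comes to -51.5 kcal/mol.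

Do the two new bonds change together or one after the other? Along the path C5-N8 changes before N2-C7.

Where on the stretch does each reach the middle of its change? C5-N8 is half changed at 25% of the stretch of the path in which the bonds change, and N2-C7 is half changed at 73% of that stretch.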